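Begin with what the forecaster had in front of it: the structures, the bonds that change and what was asked, and not one number of the calculation. Here is the reaction as drawn: `c1c([c:5](c(C(=O)Nc2n[nH]nn2)cc1NC(C)=O)[O-:8])OC.[CH3:1][Cl:7]>>c1(NC(=O)c2cc(NC(C)=O)cc(OC)[c:5]2[O:8][CH3:1])n[nH]nn1.[Cl-:7]`. What can you read off it? O8 carries the negative charge and is bonded to the ring carbon C5, while C1 is the methyl carbon, bonded to Cl7. The O8-C1 bond forms and the C1-Cl7 bond breaks. In kind, the step is a displacement of halide from an alkyl halide by an aryloxide.

So what could be reasoned from that alone? The forecaster pictured O8 attacking C1 opposite the departing chloride. It reasoned that a charged nucleophile and polar chloromethane would attract each other on approach. The forecaster argued that a strongly basic, localized anion would give a transition state below the isolated molecules. And this oxygen? The forecaster judged that its charge would be spread into the ring, the amide carbonyl and the tetrazole ring, but was mistaken about the tetrazole, since resonance carries that charge only as far as the carbonyl. It concluded that O8 would be a weak nucleophile that had to give up part of that stabilization at the saddle point. The forecaster expected the barrier to lie above the separate molecules. It reasoned that the attraction on approach would persist, and it expected the exchange to release energy. For the geometry, the forecaster reasoned that a weak nucleophile would make the transition state less early than a hard alkoxide would. It expected C1-Cl7 to be stretched and O8-C1 to be longer than the ether bond of the product.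

Now you can put all of this to the calculation. A neural network potential named OrbMol v2 yielded the structures and energies. Gas-phase electronic energy is meant, measured from the isolated molecules, if nothing else is said. How high is the step? The climb comes out as a 12.4 kcal/mol barrier. The blind guess of 9.0 kcal/mol for the barrier was 3.4 kcal/mol too low. The path was traced from a single initial conformer.

Take the forming bond next, where you have O8-C1 measuring 1.45 Å at the path's end. Set beside that O8-C1 at 1.88 Å at the saddle. The forecast of 1.99 Å for O8-C1 came out 0.11 Å too long.

And the bond that breaks? Here you have a C1-Cl7 separation of 1.80 Å at the path's start. Beside it stands C1-Cl7 at 2.38 Å at the transition state. The forecast of 2.15 Å for C1-Cl7 proved 0.23 Å too short. The potential mimics ωB97M-V/def2-TZVPD.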